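`COc1ccc([C:4]2=[CH:3][C@H:6](C)[O:8][C:1](=O)[CH2:2]2)cc1`

C6 carries a methyl group and one hydrogen, and it is the only stereogenic carbon of the molecule; it is bonded to C3 and to the ring oxygen O8. C4 carries a para-methoxyphenyl group, and its neighbour C3 bears one hydrogen. C2 is a methylene carbon with no further substituent, bonded to C4 and to C1. C1 is the carbonyl carbon of an ester group, and O8 is the ester's ring oxygen.

The reactant `COc1ccc(C2=C[C@H](C)OC(=O)C2)cc1` is a six-membered cyclic ester with one carbon-carbon double bond in the ring and an aryl group on that double bond. Its labelled form is `COc1ccc([C:4]2=[CH:3][C@H:6](C)[O:8][C:1](=O)[CH2:2]2)cc1`, and the whole reaction is drawn as `COc1ccc([C:4]2=[CH:3][C@H:6](C)[O:8][C:1](=O)[CH2:2]2)cc1>>COc1ccc([C:4](/[CH:3]=[CH:6]\C)=[CH2:2])cc1.O=[C:1]=[O:8]`.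

The C2-C1 bond and the C6-O8 bond break in the same step, and the ring comes apart into two molecules. No two atoms that were apart become bonded; the remaining changes lie in the bonds between atoms already joined. The C2-C4 bond rises to a double bond, the C3-C6 bond rises to a double bond, and the C4-C3 bond drops to a single bond. The O8-C1 bond rises to a double bond, and that carbon leaves with its two oxygens as carbon dioxide, `O=C=O`.

The organic product is the diene `C=C(/C=C\C)c1ccc(OC)cc1`, labelled `COc1ccc([C:4](/[CH:3]=[CH:6]\C)=[CH2:2])cc1`. C2 is now its methylene end. C4 still holds the para-methoxyphenyl group, on an inner carbon of the diene, and C3 still bears its hydrogen. C6, at the other end of the diene, holds the methyl group and one hydrogen and is no longer stereogenic. As drawn, the methyl group and C4 stand on the same side of this double bond.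

A card of this reaction's class is counted over 55 reactions that we have computed ourselves, each with a path that joins its two ends; each is, as drawn, a retro-hetero-Diels-Alder loss of carbon dioxide from a 3,6-dihydro-2-pyranone to a diene; all of them are computed here along the path that forms the new stereogenic double bond in the (Z) form, and start from a 3,6-dihydro-2-pyranone with groups at position 6 and on the double bond; the same holds of this reaction, which is not one of them. At ωB97M-V/def2-TZVP//B3LYP-D3(BJ)/def2-SVP in the gas phase, all energies are electronic; a barrier counts from the minimum at the reactant end of the path. Eight of ten barriers of the card lie between 42.1 kcal/mol and 50.2 kcal/mol; the median, 46.4 kcal/mol, is the estimate for this reaction. Tried on its own members, each left out in turn, the median of the others misses the calculated barrier by 2.9 kcal/mol on the mean; 31% of these estimates lie within two kcal/mol. This reaction's barrier from the calculation itself is 47.7 kcal/mol. That lies inside the span of the card's middle eight tenths. The estimate is 1.3 kcal/mol too low; this miss is smaller than the card's mean error, 2.9 kcal/mol. At the saddle point, C2-C1: between 1.72 Å and 1.79 Å in eight of ten of the card's reactions, 1.76 Å in their median, which is the estimate, 1.73 Å in the calculation, 0.03 Å apart; C6-O8: between 2.19 Å and 2.29 Å in eight of ten of the card's reactions, 2.25 Å in their median, which is the estimate, 2.30 Å in the calculation, 0.05 Å apart. Judged by how far the bond changes have come, the transition state is central.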